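`Cl[C:2]1=[CH:5]C[CH:8]=[CH:4]1.CNC(=O)[CH:1]=[CH2:6]`

Six atoms carry every change of this step: C1, C5, C2, C4, C8 and C6 form a ring of six atoms at the saddle point, whose shape is exo, with the amide carbonyl group s-cis to the reacting double bond beside it. The diene is `Cl[C:2]1=[CH:5]C[CH:8]=[CH:4]1`, a five-membered carbon ring that bears chlorine on C2. Its partner is `CNC(=O)[CH:1]=[CH2:6]`, in which C1 holds the methylamide group and C6 is the methylene end.

What has to happen between them? C5-C1 forms and C8-C6 forms. C5-C2 drops to a single bond, C4-C8 drops to a single bond, and C1-C6 drops to a single bond. C2-C4 rises to a double bond. The outcome is the bicyclic product `CNC(=O)[C@H:1]1[CH2:6][C@@H:8]2[CH:4]=[C:2](Cl)[C@H:5]1C2`, with chlorine still on C2.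

How high does the saddle point stand above the two molecules, and how does that height depend on the level at which it is evaluated? A convention comes before any energy: the level is B3LYP-D3(BJ)/def2-SVP in the gas phase and the energies are given in electronic energy, unless something else is named; a barrier is counted from the separated molecules. The saddle point and the minima on both sides were optimised at that level; every other level is a single point on those structures.

What do the six levels give for the barrier? Taken one functional after another, the barrier in electronic energy above the separated molecules in the gas phase, always with the saddle point and the minima on both sides as optimised at B3LYP-D3(BJ)/def2-SVP, comes to 6.6 kcal/mol at B3LYP-D3(BJ)/def2-SVP, 6.4 kcal/mol at B3LYP-D3(BJ)/6-31G(d), 10.4 kcal/mol at M06-2X/6-311+G(d,p), 7.4 kcal/mol at PBE0-D3(BJ)/def2-TZVP, 10.6 kcal/mol at ωB97X-D/def2-SVP and 14.7 kcal/mol at ωB97X-D/def2-TZVP.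

What does the step release? The optimised structures yield a reaction energy of -30.5 kcal/mol in electronic energy between the separate, relaxed molecules of the two sides at B3LYP-D3(BJ)/def2-SVP in the gas phase. A change of basis set alone leads to a reaction energy of -31.0 kcal/mol in electronic energy between the separate, relaxed molecules of the two sides at B3LYP-D3(BJ)/6-31G(d)//B3LYP-D3(BJ)/def2-SVP in the gas phase. Next stands a reaction energy of -31.7 kcal/mol in electronic energy between the separate, relaxed molecules of the two sides at M06-2X/6-311+G(d,p)//B3LYP-D3(BJ)/def2-SVP in the gas phase. Then comes a reaction energy of -34.7 kcal/mol in electronic energy between the separate, relaxed molecules of the two sides at PBE0-D3(BJ)/def2-TZVP//B3LYP-D3(BJ)/def2-SVP in the gas phase. The last two levels share a functional: one has a reaction energy of -37.1 kcal/mol in electronic energy between the separate, relaxed molecules of the two sides at ωB97X-D/def2-SVP//B3LYP-D3(BJ)/def2-SVP in the gas phase, the other a reaction energy of -30.5 kcal/mol in electronic energy between the separate, relaxed molecules of the two sides at ωB97X-D/def2-TZVP//B3LYP-D3(BJ)/def2-SVP in the gas phase.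

How does each barrier stand against that of the geometry's own level? Set against B3LYP-D3(BJ)/def2-SVP, B3LYP-D3(BJ)/6-31G(d)//B3LYP-D3(BJ)/def2-SVP moves the barrier, counted from the separated molecules, by 0.2 kcal/mol, which counts as about the same, both in electronic energy in the gas phase. Set against B3LYP-D3(BJ)/def2-SVP, M06-2X/6-311+G(d,p)//B3LYP-D3(BJ)/def2-SVP raises the barrier, counted from the separated molecules, by 3.8 kcal/mol, both in electronic energy in the gas phase. Set against B3LYP-D3(BJ)/def2-SVP, PBE0-D3(BJ)/def2-TZVP//B3LYP-D3(BJ)/def2-SVP moves the barrier, counted from the separated molecules, by 0.8 kcal/mol, which counts as about the same, both in electronic energy in the gas phase. Set against B3LYP-D3(BJ)/def2-SVP, ωB97X-D/def2-SVP//B3LYP-D3(BJ)/def2-SVP raises the barrier, counted from the separated molecules, by 4.0 kcal/mol, both in electronic energy in the gas phase. Set against B3LYP-D3(BJ)/def2-SVP, ωB97X-D/def2-TZVP//B3LYP-D3(BJ)/def2-SVP raises the barrier, counted from the separated molecules, by 8.1 kcal/mol, both in electronic energy in the gas phase.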